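Let's begin with what is drawn. In `O=[C:7]=[CH:1]Br` the bromine and one hydrogen sit on C1, and C1 is double-bonded to C7, which also carries a doubly bonded oxygen. In `CC(C)(C)[CH:2]=[O:9]` the tert-butyl group and one hydrogen sit on C2, and C2 is double-bonded to O9. So the bromine stands on one reacting carbon and the tert-butyl group on another. Two bonds form: C1-C2 forms and C7-O9 forms. C1-C7 drops to a single bond, and C2-O9 drops to a single bond. The product `CC(C)(C)[C@@H]1OC(=O)[C@H]1Br` is a four-membered ring, with the bromine and the tert-butyl group on neighbouring ring carbons.

The saddle point of this step and the minima on both sides were optimised at B3LYP-D3(BJ)/def2-SVP. Every other level on our board is a single point on those geometries. That leaves us three questions. How high is the barrier at the geometry's own level? How far does the number differ at each of the other levels? And what energy does the whole step carry from the two molecules to the product?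

We need a convention before any number: what follows is electronic energy at B3LYP-D3(BJ)/def2-SVP in the gas phase wherever nothing else is named, with each barrier counted from the separated molecules.

We take the shifts first, one functional after another, and within a functional one basis set after another. In electronic energy in the gas phase, the change from B3LYP-D3(BJ)/def2-SVP to B3LYP/def2-SVP//B3LYP-D3(BJ)/def2-SVP raises the barrier, counted from the separated molecules, by 5.4 kcal/mol. Next we turn to another basis set: in electronic energy in the gas phase, the change from B3LYP-D3(BJ)/def2-SVP to B3LYP-D3(BJ)/6-31G(d)//B3LYP-D3(BJ)/def2-SVP lowers the barrier, counted from the separated molecules, by 1.8 kcal/mol. The next name on our board brings a new functional and a new basis set: in electronic energy in the gas phase, the change from B3LYP-D3(BJ)/def2-SVP to M06-2X/def2-TZVP//B3LYP-D3(BJ)/def2-SVP raises the barrier, counted from the separated molecules, by 5.1 kcal/mol. Now we write up one further functional with two basis sets, and the first of them gives this entry: in electronic energy in the gas phase, the change from B3LYP-D3(BJ)/def2-SVP to ωB97X-D/def2-SVP//B3LYP-D3(BJ)/def2-SVP raises the barrier, counted from the separated molecules, by 3.5 kcal/mol. With the second basis set, in electronic energy in the gas phase, the change from B3LYP-D3(BJ)/def2-SVP to ωB97X-D/def2-TZVP//B3LYP-D3(BJ)/def2-SVP raises the barrier, counted from the separated molecules, by 5.3 kcal/mol.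

Those are differences, and we still want the heights themselves, in the same order of levels. Keeping the structures of the saddle point and of the minima on both sides as B3LYP-D3(BJ)/def2-SVP gave them, the barrier in electronic energy above the separated molecules in the gas phase is 13.3 kcal/mol at B3LYP-D3(BJ)/def2-SVP, 18.7 kcal/mol at B3LYP/def2-SVP, 11.5 kcal/mol at B3LYP-D3(BJ)/6-31G(d), 18.4 kcal/mol at M06-2X/def2-TZVP, 16.7 kcal/mol at ωB97X-D/def2-SVP and 18.6 kcal/mol at ωB97X-D/def2-TZVP.

Now the other end of the step. What energy separates the two molecules from the product at each level? The calculation gives a -36.4 kcal/mol reaction energy in electronic energy between the separate, relaxed molecules of the two sides at B3LYP-D3(BJ)/def2-SVP in the gas phase. Beside it we write a -30.0 kcal/mol reaction energy in electronic energy between the separate, relaxed molecules of the two sides at B3LYP/def2-SVP//B3LYP-D3(BJ)/def2-SVP in the gas phase. Then comes a -38.1 kcal/mol reaction energy in electronic energy between the separate, relaxed molecules of the two sides at B3LYP-D3(BJ)/6-31G(d)//B3LYP-D3(BJ)/def2-SVP in the gas phase. The next line on the board carries a -35.6 kcal/mol reaction energy in electronic energy between the separate, relaxed molecules of the two sides at M06-2X/def2-TZVP//B3LYP-D3(BJ)/def2-SVP in the gas phase. Under that stands a -41.4 kcal/mol reaction energy in electronic energy between the separate, relaxed molecules of the two sides at ωB97X-D/def2-SVP//B3LYP-D3(BJ)/def2-SVP in the gas phase. Our list closes with a -36.4 kcal/mol reaction energy in electronic energy between the separate, relaxed molecules of the two sides at ωB97X-D/def2-TZVP//B3LYP-D3(BJ)/def2-SVP in the gas phase.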